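`CCC[C:4]1=[C:8](C)[CH2:7]S[CH2:3]1>>CCC[c:4]1[c:8](C)[cH:7]s[cH:3]1.[H][H]`

`COC(=O)O[C:4]1=[C:8](C)[CH2:7]S[CH2:3]1>>COC(=O)O[c:4]1[c:8](C)[cH:7]s[cH:3]1.[H][H]`

The two reactions drawn here belong to one class: read from left to right, each is a loss of dihydrogen from a five-membered ring (a 1,4-elimination across the ring).

One change separates the two structures: the propyl member has a propyl chain on C4, and the methoxycarbonyloxy member has a methoxycarbonyloxy group there, joined to C4 through an oxygen atom. The rest of the drawing is the same for both. Each reactant is a dihydrothiophene, a five-membered ring of four carbons and one sulfur, with the unlabelled sulfur bonded to C3 and C7. C3 and C7 are ring methylene carbons. C4 and C8 share the ring's double bond, and C8 carries a methyl group. The same bonds react in both members: the C3-H3 bond breaks, the H7-C7 bond breaks, and the H7-H3 bond forms. Inside the ring, C4-C3 rises to a double bond, C7-C8 rises to a double bond, and C8-C4 drops to a single bond. Note the position of the varied group: C4 has no hydrogen to give up, and it is directly bonded to C3, which does. The products are dihydrogen and a thiophene, with the methyl group on C8 and the varied group still on C4.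

A gap is called only where it is larger than 1.0 kcal/mol; each structure is optimised at B3LYP-D3(BJ)/def2-SVP, and the harmonic frequencies are computed on it at the same level; the numbers compared are barriers at B3LYP-D3(BJ)/def2-SVP in the gas phase; either member's barrier starts from the reactant at its lowest located minimum; 298.15 K and 1 atm, ideal gas, are the conditions of the free energies.

For the propyl member the barrier in electronic energy is 60.5 kcal/mol, for the methoxycarbonyloxy member it is 61.9 kcal/mol, a gap of 1.4 kcal/mol with the propyl member as the lower.

In free energy the barrier is 55.8 kcal/mol for the propyl member and 57.6 kcal/mol for the methoxycarbonyloxy member; between the two lies a gap of 1.8 kcal/mol, the propyl member being the lower.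

Going from electronic energy to free energy, the barrier of the propyl member moves by -4.7 kcal/mol, that of the methoxycarbonyloxy member by -4.3 kcal/mol; the gap, the methoxycarbonyloxy member's barrier less the propyl member's, goes from +1.4 kcal/mol to +1.8 kcal/mol: a move of 0.4 kcal/mol.

Taking the counted pairs of the class together, 245 pairs of 213 reactions, a barrier's move has a median size of 4.0 kcal/mol, a gap's move one of 0.3 kcal/mol, and eight of ten gaps move by no more than 0.6 kcal/mol; among the 72 pairs with a called gap in electronic energy the order is the same in free energy for 52, the other way round for none and too close to call for 20; this pair is among those counted.

Should a further pair of this class come up, take the gap in electronic energy as the estimate of the gap in free energy, usually to within 0.6 kcal/mol; against a gap's 0.3 kcal/mol, a barrier's own median move is 4.0 kcal/mol: twice as much or more; none of these numbers says how accurate the harmonic treatment is.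

This pair's own move of the gap, 0.4 kcal/mol, lies within the 0.6 kcal/mol that covers eight cases of ten; the propyl member has the lower barrier in electronic energy and in free energy alike: the order holds.

How often such an estimate holds was counted on some computed cases of the class; for further cases it may hold less often.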